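Start with the groups in `CC(=O)[CH:2]=[N+:9]=[N-:3].CO/[CH:8]=[CH:6]/C>>CO[C@@H:8]1[C@H:2](C(C)=O)[N:9]=[N:3][C@H:6]1C`: an acetyl group sits on C2, a methoxy group on C8 and a methyl group on C6. The step drawn here, read from left to right, is a 1,3-dipolar cycloaddition of a diazo compound to an alkene.

The diazo compound `CC(=O)[CH:2]=[N+:9]=[N-:3]` is a chain of three reacting atoms: C2, N9, N3. C2 carries the carbonyl carbon of the acetyl group and one hydrogen, and a double bond joins it to N9. N9 bears the formal plus charge. N3, at the end of the chain, bears the formal minus charge, and a double bond is drawn between these two nitrogens. The alkene `C/[CH:6]=[CH:8]/OC` brings two reacting atoms, C8 and C6, joined by a double bond, and each of them has one hydrogen. The oxygen of the methoxy group is bonded directly to C8. The methoxy and methyl groups stand on opposite sides of the double bond as drawn.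

Two new bonds join the molecules. C2-C8 forms, so the acetyl-bearing carbon of the chain becomes bonded to the methoxy-bearing carbon of the alkene. N3-C6 forms, so the terminal nitrogen becomes bonded to the methyl-bearing carbon. C2-N9 drops to a single bond, and C8-C6 drops to a single bond. N9-N3 is drawn as a double bond in reactant and product alike.

The product `CO[C@H:8]1[C@H:6](C)[N:3]=[N:9][C@H:2]1C(C)=O` is a neutral five-membered ring closed by the two new bonds, with a nitrogen-nitrogen double bond inside it. C2, C8 and C6 are now ring carbons, each with its own group and one hydrogen, and all three are drawn as stereocentres.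

Counted from the separated molecules: electronic energies, gas phase, geometries from B3LYP-D3(BJ)/def2-SVP throughout. At B3LYP-D3(BJ)/def2-SVP this step's barrier is 17.4 kcal/mol, at B3LYP-D3(BJ)/def2-TZVP 21.1 kcal/mol: a move by +3.7 kcal/mol. For that change the class's median is +2.9 kcal/mol over 633 steps computed alike; eight of ten lie between +2.1 kcal/mol and +4.3 kcal/mol; this step lies inside that span. For a next step of this class computed alike: add the class's median to the barrier at B3LYP-D3(BJ)/def2-SVP and allow for 1.4 kcal/mol: so near the sum came to the barrier at B3LYP-D3(BJ)/def2-TZVP in eight of ten or more of these steps. This step's own sum, 20.3 kcal/mol, misses its barrier at B3LYP-D3(BJ)/def2-TZVP by 0.8 kcal/mol: within the allowance.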